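Acetaldehyde, `C[CH:3]=O`, carries at its carbonyl carbon C3 a methyl group, the carbonyl oxygen and the hydrogen H3; in `[CH2:9]=[CH:1]N=C` the vinyl carbon C1 bears one hydrogen and the nitrogen of a methylene imine group, and its double-bond partner C9 is a methylene end with two hydrogens. The step as drawn is `C[CH:3]=O.C=N[CH:1]=[CH2:9]>>C=N[CH:1]([C:3](C)=O)[CH3:9]`. The steps of one class all share one pattern of changing bonds between the same elements; in this step a carbon-carbon bond forms, a carbon-hydrogen bond forms, a carbon-hydrogen bond breaks and a carbon-carbon double bond becomes a single bond; the members are steps that start from two molecules, taken from a public data set and computed anew. In the steps of one class the same bonds change and the same ones share an atom; the members have at most 10 non-hydrogen atoms. The hydrogen H3 changes partners: C3-H3 breaks and H3-C9 forms, which takes it from the carbonyl carbon to the methylene end. The two carbon skeletons join at C3-C1, a new bond between the carbonyl carbon and the vinyl carbon that carries nitrogen, and C1-C9 drops to a single bond. At the saddle point the reacting atoms C1, C3, C9 and H3 form a ring of four atoms. The product is a ketone: C3 now bears C1 in place of its hydrogen, C1 is a saturated carbon bearing nitrogen, hydrogen, the acetyl group and C9, and C9 has become a methyl group. Barriers from the separated molecules, in electronic energy, in the gas phase, on geometries optimised at B3LYP-D3(BJ)/def2-SVP. Between M06-2X/def2-TZVP and ωB97M-V/def2-TZVP this step's barrier moves by +1.8 kcal/mol: from 58.5 kcal/mol to 60.3 kcal/mol. Its class, 86 steps computed alike, has a median of -0.3 kcal/mol for that change, with eight of ten from -1.8 kcal/mol to +0.8 kcal/mol: this step lies over the upper end of that span. The class's median move is small, -0.3 kcal/mol, so it is the allowance that counts; what carries over to a next step computed alike is the barrier at M06-2X/def2-TZVP plus the class's median, with an allowance of 1.5 kcal/mol, as an estimate of the barrier at ωB97M-V/def2-TZVP: of the steps counted, eight of ten or more bear that out. With nothing added this step's barriers at M06-2X/def2-TZVP and at ωB97M-V/def2-TZVP lie 1.8 kcal/mol apart; the class's median added gives a sum of 58.2 kcal/mol, 2.1 kcal/mol away: outside the allowance; on this step the median added makes the miss larger, not smaller. This step is itself among the 86 steps counted.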